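Start with what sits where in `C/[N+:6]([CH2-:7])=[CH:4]/C#N.C[CH:2]=[CH2:3]>>C[N:6]1[CH2:7][CH2:3][C@H:2](C)[C@H:4]1C#N`. On the left stands an azomethine ylide, a three-atom chain of C7, N6 and C4. C7 is a plain methylene end with a formal minus charge. N6 is the middle atom, with a formal plus charge and a methyl group of its own. C4 carries one hydrogen and the cyano group, and it is double-bonded to N6 as drawn. The other partner is propene: C3 is the terminal methylene, C2 carries one hydrogen and the methyl group, and a double bond joins the two.

So each partner has two different ends. The chain has a cyano end and a plain methylene end; the alkene has a methyl end and a plain methylene end. That allows two ways of joining them, and the drawing shows one: C4 pairs with C2, and C7 pairs with C3.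

Now read the product. Two bonds form in this step, C4-C2 and C7-C3, and C2-C3 and C4-N6 each drop to a single bond. Note the ring: N6, C7, C3, C2 and C4 make a five-membered ring, a pyrrolidine. The formal charges are gone from the product, where N6 is a neutral amine nitrogen with three carbon neighbours: its methyl group, C7 and C4. The cyano group stays on C4 and the methyl group stays on C2, so these two substituted carbons are neighbours in the ring. C7 and C3 are the two ring methylene groups, also side by side. C2 and C4 are stereocentres in the product, each with four different neighbours. The saddle point of this step has the endo shape.

Each number in a solvent rests on single points at the gas-phase geometries, in electronic energy at B3LYP-D3(BJ)/def2-SVP, and is set against the gas phase; the barrier is counted from the complex of the two partners; up to 0.5 kcal/mol counts as about the same. The calculation finds a barrier of 6.9 kcal/mol in the gas phase for this endo saddle point. In acetonitrile the conductor-like model raises the barrier by 1.2 kcal/mol and SMD raises it by 1.4 kcal/mol. In toluene the conductor-like model raises the barrier by 0.6 kcal/mol and SMD raises it by 0.7 kcal/mol. Of the two solvents in the conductor-like model, acetonitrile gives the higher barrier, by 0.6 kcal/mol. By charge is meant the IAO charge. The labelled atoms are C2 and C3 of propene and C4, N6 and C7 of the ylide as drawn; among them C4-C2 and C7-C3 form, and C2-C3 and C4-N6 each drop to a single bond. The labelled atoms bear 0.15 e less charge, whatever its sign, at the transition state than at the reactant end of the path. In every 100 steps computed alike whose labelled atoms bear over 0.10 e less charge, signs aside, at the transition state, acetonitrile in the conductor-like model lowers the barrier in 31, raises it in 32 and leaves it about the same in 37: this step belongs to the 32 with the higher barrier; in SMD acetonitrile raises this step's barrier.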